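The reactant `COC(OC)/[CH:2]=[CH:3]/[O:9][CH2:6]/[CH:7]=[CH:5]\C` is an ether of two unsaturated arms joined at O9. On one side O9 is bonded to C3, which is doubly bonded to C2, and C2 carries the carbon that bears two methoxy groups. On the other side O9 is bonded to the methylene carbon C6, next comes C7, and C7 is doubly bonded to C5, which carries a methyl group. In the product `COC(OC)[C@H:2]([C@H:5](C)[CH:7]=[CH2:6])[CH:3]=[O:9]` the two arms are joined through carbon. C2-C5 forms and O9-C6 breaks. C3-O9 rises to a double bond, giving an aldehyde, and C6-C7 rises to a double bond, giving a terminal vinyl group. C2-C3 drops to a single bond, and C7-C5 drops to a single bond. C2 and C5 both become stereocentres, C2 with the dimethoxymethyl group and the aldehyde on it, C5 with the methyl and the vinyl group.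

At the saddle point the reacting atoms form a ring of six atoms, in a chair shape. The saddle point and the minima on both sides were optimised at B3LYP-D3(BJ)/def2-SVP in the gas phase; each further level enters as a single point on those structures. What remains open is a matter of numbers. How high is the barrier at the level of the geometries, and what do the two further levels return for the same step? What does each of the three return for the reaction energy?

A convention comes before any number: energies are given in electronic energy at B3LYP-D3(BJ)/def2-SVP in the gas phase, unless something else is named, and a barrier is counted from the reactant at its lowest located minimum. For the barrier, with the saddle point and the minima on both sides kept as optimised at B3LYP-D3(BJ)/def2-SVP, the barrier in electronic energy above the reactant at its lowest located minimum in the gas phase comes to 25.2 kcal/mol at B3LYP-D3(BJ)/def2-SVP, 30.1 kcal/mol at B3LYP/6-31G(d) and 31.2 kcal/mol at M06-2X/6-31G(d).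

The reaction energies come next, in the same order of levels. The level of the geometries yields a -16.3 kcal/mol reaction energy in electronic energy between the separate, relaxed molecules of the two sides at B3LYP-D3(BJ)/def2-SVP in the gas phase. The next level returns a -11.6 kcal/mol reaction energy in electronic energy between the separate, relaxed molecules of the two sides at B3LYP/6-31G(d)//B3LYP-D3(BJ)/def2-SVP in the gas phase. From the third level comes a -16.5 kcal/mol reaction energy in electronic energy between the separate, relaxed molecules of the two sides at M06-2X/6-31G(d)//B3LYP-D3(BJ)/def2-SVP in the gas phase.

There remain the shifts of the barrier against the level of the geometries. For the one, in electronic energy in the gas phase, the change from B3LYP-D3(BJ)/def2-SVP to B3LYP/6-31G(d)//B3LYP-D3(BJ)/def2-SVP raises the barrier, counted from the reactant at its lowest located minimum, by 4.8 kcal/mol. For the other, in electronic energy in the gas phase, the change from B3LYP-D3(BJ)/def2-SVP to M06-2X/6-31G(d)//B3LYP-D3(BJ)/def2-SVP raises the barrier, counted from the reactant at its lowest located minimum, by 6.0 kcal/mol.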